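You asked what it takes for these two rings to swing past each other, and the answer starts with the neighbours of the bond that joins them: `CCCN(CCC)c1cc(C)[n:3][c:7]2n1n[c:4]([CH3:2])[c:6]2-[c:1]1[n:5]cc(C)c[c:8]1[N:9]=O`. Of the four atoms beside the axis, C7 belongs to a fused ring, C4 bears a methyl group, C8 bears a nitrogen substituent and N5 is bare. Look at the parts in turn. C6 sits in the five-membered ring of a fused core, and C7 links that ring to a six-membered ring in which N3 is bonded to C7. That six-membered ring also carries a methyl group and a dipropylamino group at its far end. C1 belongs to a pyridine ring, with a further methyl group on its far side. The nitrogen on C8 is N9, part of a nitroso group, and H2 is one of the hydrogens on the methyl group of C4. Turning about C6-C1 swings all of this past the core. No bond forms or breaks: this is the passage of two linked aromatic rings through one plane. The drawing leaves several questions open. How far from one plane do the rings sit at each point? Which atoms pair up as they pass, and how tight do those contacts get? Does the bond or the angle at C1 give way? What does the passage cost? Behind the coordinates and energies stands OrbMol v2, which is a neural network potential. The angle between the two ring planes is about 50° in the first minimum, 1° in the transition state and about 50° in the second minimum. At the saddle point C7 faces N5 and C4 faces C8. At the transition state the dihedral angle C7-C6-C1-C8 comes to -178°. On the edge where C7 faces N5, the closest contact at the saddle point is N3···N5 at 2.74 Å. At the saddle point, where C4 meets C8, H2···N9 is down to 2.50 Å. The potential aims to copy ωB97M-V with def2-TZVPD. C6-C1 moves from 1.46 Å in the first minimum to 1.47 Å at the transition state and to 1.46 Å in the second minimum. At the saddle point the angle C6-C1-C8 comes to 128°; it is 123° in the first minimum and 123° in the second minimum. Counting starts at the starting form, in gas-phase electronic energy. The passage costs a barrier of 8.6 kcal/mol. The barrier is that of one starting conformer. The end lies at 0.0 kcal/mol against the start, which counts as level. A second flat form, C7 beside C8, was left out.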